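What can be read off the drawings before any number? The two reactants, `C[C@@H:1]1[CH2:9][C@H:10]2[CH:6]=[CH:8][C@@H:4]1[CH:2]=[CH:7]2` and `O=C([C@@H:1]1[CH2:9][C@H:10]2[CH:6]=[CH:8][C@@H:4]1[CH:2]=[CH:7]2)C(F)(F)F`, share one bicyclic skeleton, and the only difference is the group on C1: a methyl group in the first, a trifluoroacetyl group in the second. Two bonds must break, C10-C9 and C4-C1. C1 and C9 leave as an alkene, and C10, C7, C2, C4, C8 and C6 remain as a benzene ring. The varied group therefore stands directly on an atom that loses a bond, and C9, the methylene partner of that atom, is its neighbour.

What might such a group do? From these structures alone one would expect a methyl group on C1 to do little. The methyl member should behave like the parent hydrocarbon. The forecaster reasoned that the carbonyl of the trifluoroacetyl group would take up density from the developing C1-C9 double bond as C4-C1 stretched. It reasoned that the trifluoromethyl group would make that carbonyl a stronger acceptor. The forecaster judged that the carbonyl in the reactant would have no pi partner. The forecaster expected the trifluoroacetyl member to have the lower barrier and guessed a size for the gap.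

First the convention: barriers are counted from the reactant at its lowest located minimum; unless something else is named they are given in electronic energy, in the gas phase, at ωB97M-V/def2-TZVP//B3LYP-D3(BJ)/def2-SVP. As to the two barriers, the blind forecast that the trifluoroacetyl member would have the lower barrier holds: the barrier in electronic energy above the reactant at its lowest located minimum at ωB97M-V/def2-TZVP//B3LYP-D3(BJ)/def2-SVP in the gas phase for the trifluoroacetyl member, 26.8 kcal/mol, is lower than that for the methyl member, 35.5 kcal/mol. The blind forecast of 3.0 kcal/mol for the gap by which the trifluoroacetyl member would lie below the other, both barriers taken in electronic energy above the reactant at its lowest located minimum at ωB97M-V/def2-TZVP//B3LYP-D3(BJ)/def2-SVP in the gas phase, came out 5.7 kcal/mol too small. Computed from one member to the other, the barrier in electronic energy above the reactant at its lowest located minimum at ωB97M-V/def2-TZVP//B3LYP-D3(BJ)/def2-SVP in the gas phase of the methyl member lies 8.7 kcal/mol above that of the trifluoroacetyl member.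

A barrier alone leaves the structures unseen, and what has to be known next is how each bond stands at the transition state. By bond order is meant the Wiberg bond order in the IAO basis, by charge the IAO charge, at B3LYP-D3(BJ)/def2-SVP. How long is C4-C1, the bond at the carbon that bears the group? C4-C1 at the transition state of the methyl member, 2.14 Å, is shorter than that bond at the transition state of the trifluoroacetyl member, 2.38 Å. And C10-C9, the bond at the methylene end? C10-C9 at the transition state of the trifluoroacetyl member, 1.81 Å, is shorter than that bond at the transition state of the methyl member, 2.07 Å.

How evenly do the two bonds change within each member? At the transition state of the methyl member, C4-C1 and C10-C9 are about equally far along, and at the transition state of the trifluoroacetyl member, C10-C9 is less advanced than C4-C1. Where on the path do these saddle points stand? The transition state is central in both members.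

What charge sits on the two carbons that leave as the alkene? At C1, the charge on C1 at the transition state of the methyl member, -0.12 e, is more positive than that at the transition state of the trifluoroacetyl member, -0.21 e. At C9, the charge on C9 at the transition state of the methyl member, -0.28 e, is more negative than that at the transition state of the trifluoroacetyl member, -0.23 e. And on the two ring carbons that give up their bonds? At C4, the charge on C4 at the transition state of the methyl member, -0.12 e, is more negative than that at the transition state of the trifluoroacetyl member, -0.09 e. At C10, the charge on C10 at the transition state of the trifluoroacetyl member, -0.10 e, and that at the transition state of the methyl member, -0.10 e, are about the same.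

Where does the step end? In the calculation, the reaction energy in electronic energy between the separate, relaxed molecules of the two sides at ωB97M-V/def2-TZVP//B3LYP-D3(BJ)/def2-SVP in the gas phase for the methyl member, -1.9 kcal/mol, is lower than that for the trifluoroacetyl member, -0.7 kcal/mol. A sceptic also asks what the method used for the geometries gives on its own: the barrier in electronic energy above the reactant at its lowest located minimum at B3LYP-D3(BJ)/def2-SVP in the gas phase for the trifluoroacetyl member, 18.2 kcal/mol, is lower than that for the methyl member, 28.5 kcal/mol.

Does the C4-C1 distance at the transition state go along with the barrier in this pair?

In this pair the lower barrier in electronic energy above the reactant at its lowest located minimum at ωB97M-V/def2-TZVP//B3LYP-D3(BJ)/def2-SVP in the gas phase goes with the longer C4-C1 distance at the transition state.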